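The one bond to make in `C/[CH:1]=[CH:2]/[CH:7]=[CH:4]\[C:5](c1ccncc1)=[C:3]=O>>C[C@H:1]1[CH:2]=[CH:7][CH:4]=[C:5](c2ccncc2)[C:3]1=O` is C3-C1, and the other five changes are shifts of bond order along the chain. The step drawn here, read from left to right, is a six-electron ring closure of a dienylketene to a cyclohexa-2,4-dienone.

The reactant is an open chain of six labelled carbons, in the order C1, C2, C7, C4, C5, C3, with an oxygen on C3. C1 carries a methyl group and a hydrogen. C2, C7 and C4 each carry one hydrogen. C5 carries a pyridine ring, attached through the ring carbon opposite the nitrogen. C3 is the ketene carbon, drawn with double bonds to both C5 and the oxygen. The double bond C2-C1 is drawn with the methyl group and C7 on opposite sides, and the double bond C4-C7 is drawn with C2 and C5 on the same side.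

The atoms that join are the two ends of the labelled chain, C1 and C3. As C3-C1 forms, C2-C1 drops to a single bond, C4-C7 drops to a single bond, and C3-C5 drops to a single bond. C7-C2 rises to a double bond, and C5-C4 rises to a double bond. The carbon-oxygen double bond on C3 is drawn on both sides of the arrow.

The product holds a new six-membered carbon ring, closed by C3-C1. C3 is now a ring ketone carbon, and C1 is a ring carbon bearing the methyl group and a hydrogen, drawn as a stereocentre.

Geometries from B3LYP-D3(BJ)/def2-SVP; on them electronic energies in the gas phase, barriers from the reactant at its lowest located minimum. This step's barrier reads 11.4 kcal/mol at B3LYP/def2-SVP and 8.7 kcal/mol at B3LYP-D3(BJ)/def2-SVP, a move by -2.7 kcal/mol. The class's own record, 83 steps computed alike: a median move of -1.9 kcal/mol, eight of ten from -3.6 kcal/mol to -1.0 kcal/mol: this step lies inside that span. What to allow for on a next step of this class computed alike: 1.7 kcal/mol around the barrier at B3LYP/def2-SVP with the class's median added, as in eight of ten or more of these steps. This step's own sum, 9.5 kcal/mol, misses its barrier at B3LYP-D3(BJ)/def2-SVP by 0.8 kcal/mol: within the allowance; without the median added the miss is 2.7 kcal/mol; this step is itself among the 83 steps counted.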